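At the reactant end of the path, before any bond has started to change, the whole step stands as `CC[C:9](C)=[C:3]=O.CCC(C)=[C:4]=[O:1]>>CC/C(C)=[C:4]1/[C@:9](C)(CC)[C:3](=O)[O:1]1`. The step drawn here, read from left to right, is a [2+2] cycloaddition of two ketenes to a 4-alkylidene beta-lactone (the diketene type). The two reactants are one and the same compound, a ketene with a methyl and an ethyl group on the carbon next to its central carbon, and only the labels tell the two molecules apart. In `CC[C:9](C)=[C:3]=O` the labelled atoms are C9, the carbon that bears the methyl and the ethyl group, and C3, the central ketene carbon, which is double-bonded to C9 and to an unlabelled oxygen. In `CCC(C)=[C:4]=[O:1]` the labelled atoms are C4, the central ketene carbon, and O1, the oxygen double-bonded to it. The other neighbour of C4 is an unlabelled carbon, joined to C4 by a double bond, and it bears a methyl and an ethyl group of its own. No hydrogen stands on any of the four labelled atoms. One molecule reacts at its carbon-carbon double bond C9-C3, the other at its carbon-oxygen double bond C4-O1. Two bonds form: the new bond C9-C4 joins the substituted carbon of one molecule to the central carbon of the other, and the new bond C3-O1 joins the central carbon of the one to the oxygen of the other. C9-C3 drops to a single bond, and C4-O1 drops to a single bond. All atoms of both molecules end up in the product, `CC/C(C)=[C:4]1/[C@:9](C)(CC)[C:3](=O)[O:1]1`. The drawn product contains a four-membered ring. Going round it, one meets C4, C9, C3 and O1. C9 now bears four carbon neighbours, namely the methyl group, the ethyl group, C3 and C4, and it is drawn with a defined configuration. C3 keeps its unlabelled oxygen as a carbonyl oxygen and, with O1, makes up an ester group within the ring. C4 is bonded to C9 and O1 and keeps its double bond to the unlabelled carbon, whose methyl and ethyl groups now stand outside the ring. At B3LYP-D3(BJ)/def2-SVP in the gas phase: electronic energies, counted from the complex of the two partners; a bond's progress is the share made of its change in Wiberg bond order between the path's two ends. The barrier comes to 27.4 kcal/mol, the reaction energy to -29.1 kcal/mol. The saddle point has C9-C4 at 1.76 Å (bond order 0.61) and C3-O1 at 2.48 Å (bond order 0.11). On the mean the two forming bonds have come 37% of their way at the saddle point; the 251 steps of its class computed alike show a median of 33%, eight of ten between 26% and 44%: this step lies inside that span. Halved at the median of their reaction energies, -30.8 kcal/mol, these steps show a median of 28% at the saddle points of the more downhill half and of 39% in the other half: in this class the bonds have come less far at the saddle points of the more downhill steps; this step is of the less downhill half. Taken class by class, 87 classes computed alike: the classes' saddle points lie at a median of 27% in the third with the most downhill median reaction energies (-107.9 kcal/mol to -31.5 kcal/mol), 39% in the middle third, 51% in the third at the uphill end (-9.5 kcal/mol to +39.7 kcal/mol); this step's class, at -30.8 kcal/mol, belongs to the middle third; for related steps textbooks know this direction, the more downhill the earlier the saddle point, as the Hammond postulate. Over the steps of this step's class the bond in C9-C4's place is the further along at the saddle point in 97 of every 100, the one in C3-O1's place in 0; in 3 the two are level or no call can be made; in this step C9-C4 is the further along. In this step's class the bonds have come within 11 points of the class's median in eight of ten or more of the steps: so much to allow for on a next step of the class; less far the more downhill that next step is.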